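`C[C:2](C)(C(=O)C(F)(F)F)[C:1](=O)[N:5]=[N+:3]=[N-:8]>>C[C:2](C)(C(=O)C(F)(F)F)[N:5]=[C:1]=O.[N:3]#[N:8]`

`COC[C:2](C)(C)[C:1](=O)[N:5]=[N+:3]=[N-:8]>>COC[C:2](C)(C)[N:5]=[C:1]=O.[N:3]#[N:8]`

The pair shown is made of two reactions of a single class: from left to right as drawn, a Curtius rearrangement each time.

One group separates the two structures: C2 bears a trifluoroacetyl group in the trifluoroacetyl member and a methoxymethyl group in the methoxymethyl member. On the left-hand side of each reaction stands a single molecule, an acyl azide, in which C2 is bonded to the carbonyl carbon C1, C1 to N5, and N5, N3 and N8 make up the azide chain. On the right-hand side stand two molecules: an isocyanate, in which N5 links C2 to C1, and dinitrogen, made up of N3 and N8. In both members the right-hand side has a new bond, C2-N5, while C2-C1 and N5-N3 are lost. C1-N5, single on the left-hand side, is double on the right-hand side, and N3-N8, double on the left-hand side, is triple on the right-hand side. The varied group sits directly on C2, an atom whose bonds change, on both sides of each reaction. Its neighbour across C2 is C1 on the left-hand side and N5 on the right-hand side. The trifluoroacetyl member attaches it through a ketone carbon, the methoxymethyl member through a methylene carbon.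

The structures of reactants and products were optimised once, in the gas phase, and both media use them; right-hand side less left-hand side, taken between the separate, relaxed molecules of the two sides: that is either member's reaction energy; lower means more negative or less positive, and a lower member is named only where the two differ by more than 1.0 kcal/mol; what is compared throughout is the electronic reaction energy at B3LYP-D3(BJ)/def2-SVP.

In the gas phase the trifluoroacetyl member shows a reaction energy of -44.2 kcal/mol, the methoxymethyl member one of -46.7 kcal/mol; the methoxymethyl member's reaction energy is the lower of the two, by 2.5 kcal/mol.

Taken in a conductor-like polarizable continuum model of acetonitrile, the reaction energy is -44.2 kcal/mol in the trifluoroacetyl member's case and -46.2 kcal/mol in the methoxymethyl member's, so that the methoxymethyl member lies 2.0 kcal/mol lower.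

Run the methoxymethyl member's reaction forwards and the trifluoroacetyl member's backwards, on paper: the energy of that exchange is the methoxymethyl member's reaction energy less the trifluoroacetyl member's.

From the gas phase to the conductor-like model of acetonitrile, 0.0 kcal/mol is the shift of the trifluoroacetyl member's reaction energy and +0.5 kcal/mol that of the methoxymethyl member's; with its sign, the difference is -2.5 kcal/mol before and -2.0 kcal/mol after the change, 0.5 kcal/mol apart.

For this class the count runs over 297 pairs, which draw on 203 reactions: signs aside, the median is 0.6 kcal/mol for a reaction energy's shift and 0.4 kcal/mol for a difference's change, and 0.9 kcal/mol bounds the change in eight pairs out of ten; a lower member can be named in the gas phase in 148 pairs: in the conductor-like model of acetonitrile the same member is lower in 124, the other in none, and the call is too close in 24; this pair was itself counted.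

If the pair is a new one of this class, the difference in the gas phase serves as the estimate in the conductor-like model of acetonitrile, to within 0.9 kcal/mol eight times out of ten; in 124 of the 148 ranked pairs the lower member stays the same; single reaction energies are shifted more, but less than twice as much: 0.6 kcal/mol against 0.4 kcal/mol in the median; the 0.9 kcal/mol reflects how the differences scatter, not how accurate the continuum model is.

This pair: a change of 0.5 kcal/mol in the difference, within the 0.9 kcal/mol that covers eight pairs in ten; the ranking is the same both times: the methoxymethyl member lies lower in the gas phase and in the conductor-like model of acetonitrile.

How often such an estimate holds was counted on some computed cases of the class; for further cases it may hold less often.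

On the same geometries the more reliable ωB97M-V/def2-TZVP gives gas-phase reaction energies of -53.8 kcal/mol for the trifluoroacetyl member and -56.1 kcal/mol for the methoxymethyl member.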